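`C[C:4]1([N+:2]#[C-:1])CO1`

A methyl group and a nitrogen-bound isocyano group share one ring carbon, C4, in the step `C[C:4]1([N+:2]#[C-:1])CO1>>C[C:4]1([C:1]#[N:2])CO1`.

The steps classed with this one are steps that start from one molecule, taken from a public data set and computed anew; they share one pattern of bonds with it: a carbon-carbon bond forms and a carbon-nitrogen bond breaks.

The sorting looks at the changing bonds and at which of them share an atom, at nothing beyond in the molecule; the members hold up to 10 non-hydrogen atoms.

What is the reactant? It is an epoxide, `[C-:1]#[N+:2][C:4]1(C)CO1`: a ring of one oxygen and two carbons, the second ring carbon being a methylene group. C4 is the substituted ring carbon, bonded to the ring oxygen, the methylene carbon, the methyl carbon and N2.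

How is the isocyano group drawn? N2 is joined to C1 by a triple bond. N2 bears a formal positive charge and the terminal C1 a formal negative charge, and C1 has no other neighbour.

Which bonds change? C4-N2 breaks and C4-C1 forms. Both changing bonds share C4, and their other ends, C1 and N2, are the two atoms of the one group.

What is new in the product? It is the nitrile `C[C:4]1([C:1]#[N:2])CO1`: C4 now bears a cyano group through C1, N2 is the terminal atom, and the formal charges are gone.

Geometries from B3LYP-D3(BJ)/def2-SVP; on them electronic energies in the gas phase, barriers from the minimum at the reactant end of the path.

42.6 kcal/mol at B3LYP-D3(BJ)/def2-SVP, 37.8 kcal/mol at ωB97M-V/def2-TZVP: this step's barrier moves by -4.8 kcal/mol between the two.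

Over 155 steps of the class, computed alike, that change has a median of +0.3 kcal/mol; its middle eight tenths run from -5.1 kcal/mol to +6.3 kcal/mol: this step lies inside that span.

A small median move, +0.3 kcal/mol: the allowance is what to mind; take the barrier at B3LYP-D3(BJ)/def2-SVP of a next step computed alike and add the median of its class; the barrier at ωB97M-V/def2-TZVP should lie within 6.0 kcal/mol of that: it held in eight of ten or more of these steps.

Taken as it is, this step's barrier at B3LYP-D3(BJ)/def2-SVP misses the one at ωB97M-V/def2-TZVP by 4.8 kcal/mol; the sum with the median, 42.9 kcal/mol, is 5.1 kcal/mol off, within the allowance; on this step the median added makes the miss larger, not smaller.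

The 155 steps counted include this step.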